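We start from what stands on the board: `C[C:7]1=[CH:1]C[CH:9]=[CH:2]1.FC(F)C[CH:5]=[O:6]>>C[C:7]1=[CH:2][C@@H:9]2C[C@H:1]1[O:6][C@H:5]2CC(F)F`. In the ring of five carbons, C7 carries the methyl group and is bonded to C1, a methylene carbon links C1 to C9, and C9 carries hydrogen and no other group. On the other partner, C5 carries a hydrogen and a chain of two carbons, a methylene and then a difluoromethyl end.

The step drawn here, read from left to right, is a hetero-Diels-Alder reaction of a diene with a heterodienophile.

Two bonds form, C9-C5 and C1-O6. In the drawn product, C5-O6 drops to a single bond, C7-C1 drops to a single bond, C9-C2 drops to a single bond, and C2-C7 rises to a double bond. At the saddle point the reacting atoms form a ring of six atoms, in the exo shape. We take the saddle point and the minima on both sides from an optimisation at B3LYP-D3(BJ)/def2-SVP, and each other level we discuss is a single point on those geometries.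

So we have two questions for the board. How high is the barrier at each level, and how far does the number differ from level to level? And what does each level make of the reaction energy?

The setting, unless another is named: electronic energy, B3LYP-D3(BJ)/def2-SVP, the gas phase, with a barrier measured from the separated molecules. For the geometry's own level, the calculation gives a barrier of 16.1 kcal/mol at B3LYP-D3(BJ)/def2-SVP in the gas phase, in electronic energy, above the separated molecules. Next on our list comes a barrier of 23.0 kcal/mol at B3LYP/def2-SVP//B3LYP-D3(BJ)/def2-SVP in the gas phase, in electronic energy, above the separated molecules. We then write down a barrier of 19.1 kcal/mol at M06-2X/6-311+G(d,p)//B3LYP-D3(BJ)/def2-SVP in the gas phase, in electronic energy, above the separated molecules. Beside it goes a barrier of 19.7 kcal/mol at ωB97X-D/6-311+G(d,p)//B3LYP-D3(BJ)/def2-SVP in the gas phase, in electronic energy, above the separated molecules. The list closes with a barrier of 15.5 kcal/mol at PBE0-D3(BJ)/def2-TZVP//B3LYP-D3(BJ)/def2-SVP in the gas phase, in electronic energy, above the separated molecules.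

Now the product side of the step, with the levels in the same order. We begin with a reaction energy of -12.9 kcal/mol at B3LYP-D3(BJ)/def2-SVP in the gas phase, in electronic energy, between the separate, relaxed molecules of the two sides. Next comes a reaction energy of -6.2 kcal/mol at B3LYP/def2-SVP//B3LYP-D3(BJ)/def2-SVP in the gas phase, in electronic energy, between the separate, relaxed molecules of the two sides. Then we have a reaction energy of -15.3 kcal/mol at M06-2X/6-311+G(d,p)//B3LYP-D3(BJ)/def2-SVP in the gas phase, in electronic energy, between the separate, relaxed molecules of the two sides. Beside it goes a reaction energy of -13.5 kcal/mol at ωB97X-D/6-311+G(d,p)//B3LYP-D3(BJ)/def2-SVP in the gas phase, in electronic energy, between the separate, relaxed molecules of the two sides. The list closes with a reaction energy of -16.7 kcal/mol at PBE0-D3(BJ)/def2-TZVP//B3LYP-D3(BJ)/def2-SVP in the gas phase, in electronic energy, between the separate, relaxed molecules of the two sides.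

Back to the barrier, and to the shifts against the geometry's own level. For the entry next on our list, going from B3LYP-D3(BJ)/def2-SVP to B3LYP/def2-SVP//B3LYP-D3(BJ)/def2-SVP, in electronic energy in the gas phase, raises the barrier, counted from the separated molecules, by 6.9 kcal/mol. Taking the next entry, going from B3LYP-D3(BJ)/def2-SVP to M06-2X/6-311+G(d,p)//B3LYP-D3(BJ)/def2-SVP, in electronic energy in the gas phase, raises the barrier, counted from the separated molecules, by 3.0 kcal/mol. For the entry beside it, going from B3LYP-D3(BJ)/def2-SVP to ωB97X-D/6-311+G(d,p)//B3LYP-D3(BJ)/def2-SVP, in electronic energy in the gas phase, raises the barrier, counted from the separated molecules, by 3.6 kcal/mol. And at the close of the list, going from B3LYP-D3(BJ)/def2-SVP to PBE0-D3(BJ)/def2-TZVP//B3LYP-D3(BJ)/def2-SVP, in electronic energy in the gas phase, moves the barrier, counted from the separated molecules, by 0.6 kcal/mol: the two values count as about the same.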